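What has to be known before anything else is what is drawn: `c1c[c:5](c2c(n(c(n2)-c2c(cccc2F)F)Cc2c(F)cccc2F)c1)[Cl:4].c1cc(cc[c:1]1[O-:3])F>>c1(c(-c2nc3c(n2Cc2c(F)cccc2F)ccc[c:5]3[O:3][c:1]2ccc(cc2)F)c(F)ccc1)F.[Cl-:4]`. The forecaster judged that C5 should be only weakly activated, with the neighbouring fused ring as its sole help. The drawing shows an attack by an anionic nucleophile on an aromatic carbon that carries a halogen. What can be read off the structures? In the reactants Cl4 is bonded to C5 and O3 bears the negative charge. In the products O3 is bonded to both C1 and C5, and Cl4 is a chloride ion. So C5-O3 forms and C5-Cl4 breaks.

How far should each of these bonds have changed at the saddle point? The forecaster reasoned that such weak activation should favour a fairly advanced attack. It expected C5-O3 to be substantially formed there, yet clearly longer than a normal aryl ether bond. It expected C5-Cl4 to be moderately stretched.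

And how high should the barrier be? The forecaster judged that the bare 4-fluorophenoxide should be reactive. It assumed that ion-dipole attraction to this large, polarizable substrate would offset much of the electronic cost. The forecaster reasoned that bringing two molecules together should then add a further cost in free energy. It concluded that these two terms should make up the barrier.

Each of these expectations now needs a number to answer it. Gas-phase free energy (low modes after Grimme, 1 atm and 298 K) is meant, counted from the separate molecules. OrbMol v2 (a neural network potential) yielded both geometries and energies.

What separates the two sides in energy? The calculation arrives at a reaction energy of -11.1 kcal/mol, between the separated, relaxed molecules of the two sides. And what must be paid to reach the saddle point? The step needs a 28.2 kcal/mol barrier. The blind guess of 18.0 kcal/mol for the barrier lay 10.2 kcal/mol too low. One starting conformer lies behind the barrier.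

Which way has charge moved between the partners, and what do the bonds look like in that same picture? Charges and Wiberg bond orders are from GFN2-xTB. On the charge, the 4-fluorophenoxide has given up electron density at the transition state, and the substrate has taken up electron density at the transition state. The three bonds around O3 and C5 carry a C5-O3 bond order of 0.48 at the transition state, a C5-Cl4 bond order of 0.90 and a C1-O3 bond order of 1.21.

What remains to be checked are the two lengths. On the oxygen side, the optimised structures have a C5-O3 separation of 1.37 Å in the path's last minimum and C5-O3 measuring 1.79 Å at the saddle point. The forecast of 1.85 Å for C5-O3 turned out 0.06 Å too long. On the chlorine side, the corresponding figures are C5-Cl4 measuring 1.74 Å at the reactant end of the path and C5-Cl4 measuring 1.79 Å in the transition state. The guess of 2.10 Å for C5-Cl4 proved 0.31 Å too long. The potential approximates ωB97M-V in def2-TZVPD. The energy of the saddle point was lowered by three tenths of a kcal/mol, to match DFT on like steps.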